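Read from the left, `O=[C:6]=[CH2:1].C[C:4](Cl)=[C:7]=O>>C[C@:4]1(Cl)[C:6](=O)[CH2:1][C:7]1=O` sets two ketenes side by side. Each holds a central carbon with two double bonds, one to oxygen and one to a terminal carbon. In the unsubstituted molecule, the terminal carbon C1 is a methylene end with two hydrogens, and next to it stands C6, which carries the oxygen. In the second molecule, the terminal carbon C4 bears a methyl group and a chlorine atom, and next to it stands C7 with its oxygen. All the substituents thus sit on the terminal carbons; C6 and C7 carry nothing beyond their oxygens and their carbon neighbours. Neither molecule bears a formal charge, and the product bears none.

The right side of the scheme fixes the connectivity. C7 is joined to C1 and C6 is joined to C4, so the carbonyl carbon of each molecule has bonded to the terminal carbon of the other. Two bonds form, C1-C7 and C6-C4. The product holds a four-membered ring of carbon atoms. Each ketone carbon in that ring is bonded to both C1 and C4. C1-C6 drops to a single bond, and so does C4-C7. Both carbon-oxygen double bonds stay as drawn, no hydrogen moves, and the chlorine stays on C4. C4 ends with four single bonds: to the methyl carbon, to chlorine, to C6 and to C7. The drawing leaves open the energy of the saddle point between these two sides.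

Energies are electronic, at B3LYP-D3(BJ)/def2-SVP; the barrier is counted from the complex of the two partners; each number in a solvent rests on single points at the gas-phase geometries and is set against the gas phase; 0.5 kcal/mol or less counts as about the same. The calculation finds for this step a barrier of 13.2 kcal/mol in the gas phase. For acetonitrile, the conductor-like model lowers the barrier by 6.0 kcal/mol; SMD lowers it by 6.8 kcal/mol. For toluene, the conductor-like model lowers the barrier by 3.2 kcal/mol; SMD lowers it by 3.6 kcal/mol. Acetonitrile leaves the barrier 2.8 kcal/mol below where toluene leaves it, both in the conductor-like model. Charges are IAO charges. The labelled atoms are C1, the methylene carbon, C6, the carbonyl carbon beside it, C4, the carbon with the methyl group and chlorine, and C7, the carbonyl carbon beside that; C1-C7 and C6-C4 form at them, while C1-C6 and C4-C7 each drop to a single bond. Signs aside, the labelled atoms bear 0.25 e less charge at the transition state than at the reactant end of the path. Take 100 steps computed alike whose labelled atoms bear over 0.10 e less charge, signs aside, at the transition state: acetonitrile in the conductor-like model lowers the barrier in 31 of them, leaves it about the same in 36 and raises it in 33; this step is among the 31 with the lower barrier; in SMD acetonitrile lowers this step's barrier.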